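Question: how closely can the barrier for the shift of a carbon group from one nitrogen to another in `[H]/N=C(\NNC)N(C)N` be estimated from reactions of the same bond pattern, and where does the calculation for the molecule itself land?

Start from the drawings. The reactant with labels is `[H]/N=C(\N[NH:6][CH3:5])[N:9](C)N`. The central carbon carries an imine nitrogen and two further nitrogens. One of these is bonded to N6, and N6 holds a hydrogen and the carbon C5. The other is N9, which holds a carbon group of its own and an amino nitrogen. The product is `[H]/N=C(\N[NH-:6])[N+:9](C)(N)[CH3:5]`. In it C5 sits on N9, which now has four substituents and a formal positive charge, while N6 keeps one hydrogen and has a formal negative charge. Two bonds change: C5-N9 forms and C5-N6 breaks. A neutral molecule thus turns into one with two separated formal charges, and nothing leaves the molecule.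

By what does this step belong with others, and over which reactions are their numbers counted? What makes these reactions one class: C5-N9 forms, and C5-N6 breaks; one reactant molecule; the RGD1 data set, computed anew at B3LYP-D3(BJ)/def2-SVP. Nothing else is shared by rule. The numbers of the class are counted over 38 of the reactions of this class from the RGD1 data set that we have computed anew, each with a path of our own that joins its two ends.

An energy is now wanted, and the convention comes with it: unless something else is named, an energy here is an electronic energy at ωB97M-V/def2-TZVP on geometries from B3LYP-D3(BJ)/def2-SVP in the gas phase, and a barrier is counted from the minimum at the reactant end of the path. The anchor is a median barrier of the class of 57.8 kcal/mol in electronic energy above the minimum at the reactant end of the path. At the foot of the spread stands a 10th-percentile barrier of the class of 24.8 kcal/mol.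

What does the card say for this molecule? On that count, the class card's estimate of 57.2 kcal/mol for the barrier in electronic energy above the minimum at the reactant end of the path at ωB97M-V/def2-TZVP//B3LYP-D3(BJ)/def2-SVP in the gas phase, made without this reaction, came out 31.8 kcal/mol too low. How good is such an estimate across the counted set? The test gives a mean absolute error of 16.0 kcal/mol for the card's own estimate of the barrier in electronic energy (the median of the other members), each member left out in turn.

Now the molecule's own energies. The saddle point located for the C5 shift corresponds to a barrier of 89.0 kcal/mol in electronic energy above the minimum at the reactant end of the path at ωB97M-V/def2-TZVP//B3LYP-D3(BJ)/def2-SVP in the gas phase. For the charge-separated product the computation yields a reaction energy of 56.0 kcal/mol in electronic energy between the minima at the two ends of the path at ωB97M-V/def2-TZVP//B3LYP-D3(BJ)/def2-SVP in the gas phase. As to where the saddle point lies on the path, the transition state is central.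

The lengths remain. For the forming bond the counted transition states show a median C5-N9 length of 1.72 Å at the transition states of the class and a 90th-percentile C5-N9 length of 2.02 Å. For the breaking bond they show a median C5-N6 length of 1.75 Å and a 90th-percentile C5-N6 length of 2.02 Å. How do the card's length estimates do for this reaction? For the new bond, the class card's estimate of 1.72 Å for C5-N9 at the transition state, made without this reaction, came out 0.22 Å too short. For the old bond, the class card's estimate of 1.74 Å for C5-N6 at the transition state, made without this reaction, came out 0.55 Å too short. In the optimised saddle-point geometry itself, C5-N9 at the transition state, 1.94 Å, is shorter than C5-N6, 2.29 Å.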